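`C[N:6]1CCc2cc(OCCC3CCCCC3)ccc2C1.[CH3:2][Br:5]`

Look at two bonds, N6-C2 and C2-Br5, in `C[N:6]1CCc2cc(OCCC3CCCCC3)ccc2C1.[CH3:2][Br:5]>>C[N+:6]1([CH3:2])CCc2cc(OCCC3CCCCC3)ccc2C1.[Br-:5]`. N6-C2 forms and C2-Br5 breaks. In the reactant, N6 carries three carbons; in the product it carries four and a formal positive charge, and Br5 stands apart as bromide. In kind, the step is a displacement of halide from an alkyl halide by a tertiary amine. The source is the neural network potential OrbMol v2.

Now, how high is the barrier of this step? Which kind of energy do you mean, and from which zero do you count? You need both answers before a number means anything.

Fix the terms: all is gas phase and electronic energy, with the separated molecules as the zero, unless said otherwise. For the saddle point of this step, the calculation gives a 21.0 kcal/mol barrier, in electronic energy, above the separated molecules. Only one starting conformer was followed.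

What happens when you bring in the vibrations? You need one term for that. The treatment of low modes after Grimme places each vibration's entropy between that of a harmonic oscillator and that of a free rotor, the softer vibrations closer to the rotor, while zero-point energy and enthalpy stay harmonic. With that treatment, the same saddle point stands at a 34.3 kcal/mol barrier, in free energy (Grimme, 1 atm), above the separated molecules. Set the two kinds of energy side by side: free energy (Grimme, 1 atm) in place of electronic energy raises the barrier, counted from the separated molecules, by 13.3 kcal/mol.

And the standard state? Change it, and you have a 32.4 kcal/mol barrier, in free energy (Grimme, 1 M), above the separated molecules. On this standard state, free energy (Grimme, 1 M) in place of electronic energy raises the barrier, counted from the separated molecules, by 11.4 kcal/mol.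

Now keep the saddle point and move the zero. With two partners you have two candidates: the separated molecules, or the two gathered into one assembly. Take the second, and you have a 27.9 kcal/mol barrier, in electronic energy, above the complex of the two partners. How far apart do the two zeros lie? Counted from the complex of the two partners the barrier in electronic energy is 6.9 kcal/mol higher than counted from the separated molecules. In free energy, this zero gives a 29.5 kcal/mol barrier, in free energy (Grimme, 1 atm), above the complex of the two partners. The potential stands in for ωB97M-V/def2-TZVPD.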